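`O=[C:4]1O[NH:6][NH:5][CH2:8]1`

A: Begin with the ring of four reacting atoms at the saddle point: C4, N6, N5 and C8. All the bonds that change lie among these four.

B: Show me the molecule as drawn.

A: It is `O=[C:4]1O[NH:6][NH:5][CH2:8]1`, a ring of five atoms: the carbonyl carbon C4, the ring oxygen, N6, N5 and the methylene carbon C8, which is joined back to C4.

B: Which bonds change?

A: C8-C4 breaks and N6-N5 breaks. That frees N5 and C8 as one fragment, and C8-N5 rises to a double bond, giving `[NH:5]=[CH2:8]`.

B: And what is left over?

A: C4, the ring oxygen and N6. N6-C4 forms, so a ring of three atoms closes, still carrying the carbonyl oxygen: `O=[C:4]1O[NH:6]1`.

B: One bond forms, two break, in one step. Where do the geometries come from?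

A: The saddle point and the minima on both sides were optimised at B3LYP-D3(BJ)/def2-SVP. Every other level is a single point on those structures.

B: Then state your convention before any energy.

A: Throughout, barriers are counted from the minimum at the reactant end of the path; unless something else is named they are given in electronic energy, in the gas phase, at B3LYP-D3(BJ)/def2-SVP.

B: How high is the saddle point at the level that found it?

A: The calculation finds a barrier of 86.7 kcal/mol in electronic energy above the minimum at the reactant end of the path at B3LYP-D3(BJ)/def2-SVP in the gas phase.

B: And the far end of the path?

A: For the two fragments it comes to a reaction energy of 30.1 kcal/mol in electronic energy between the minima at the two ends of the path at B3LYP-D3(BJ)/def2-SVP in the gas phase.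

B: Now the level whose name differs only by the missing dispersion term. What does it give?

A: The single points yield a barrier of 86.5 kcal/mol in electronic energy above the minimum at the reactant end of the path at B3LYP/def2-SVP//B3LYP-D3(BJ)/def2-SVP in the gas phase. As for the shift, going from B3LYP-D3(BJ)/def2-SVP to B3LYP/def2-SVP//B3LYP-D3(BJ)/def2-SVP, in electronic energy in the gas phase, moves the barrier, counted from the minimum at the reactant end of the path, by 0.1 kcal/mol, which counts as about the same.

B: Its reaction energy?

A: There the result is a reaction energy of 28.7 kcal/mol in electronic energy between the minima at the two ends of the path at B3LYP/def2-SVP//B3LYP-D3(BJ)/def2-SVP in the gas phase.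

B: One level remains, with another functional and another basis set. What is the barrier there?

A: On the same structures the step has a barrier of 93.1 kcal/mol in electronic energy above the minimum at the reactant end of the path at M06-2X/def2-TZVP//B3LYP-D3(BJ)/def2-SVP in the gas phase.

B: And the reaction energy?

A: The products lie at a reaction energy of 28.7 kcal/mol in electronic energy between the minima at the two ends of the path at M06-2X/def2-TZVP//B3LYP-D3(BJ)/def2-SVP in the gas phase.

B: How does that barrier stand against the geometry's own level?

A: For this saddle point, going from B3LYP-D3(BJ)/def2-SVP to M06-2X/def2-TZVP//B3LYP-D3(BJ)/def2-SVP, in electronic energy in the gas phase, raises the barrier, counted from the minimum at the reactant end of the path, by 6.4 kcal/mol.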